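The drawing already tells which groups sit on and next to the reacting atoms: `O=c1o[cH:4][cH:1][cH:7][cH:6]1.COC[C:9](C(=O)OC)=[CH2:3]>>COC[C@@:9]1(C(=O)OC)[C@H:4]2OC(=O)[C@H:6]([CH:7]=[CH:1]2)[CH2:3]1`. As drawn, from left to right, this step is a Diels-Alder reaction of a 2-pyrone with an alkene. The pyrone is a six-membered ring of five carbons and one oxygen, with a carbonyl group beside that oxygen, giving a cyclic ester. C4 stands next to the ring oxygen and C6 next to the carbonyl carbon, and each of them carries one hydrogen. Written with localised double bonds, the ring has them at C1-C4 and C6-C7. The alkene is an open chain with its double bond at C3-C9. C3 is a methylene end with two hydrogens. C9 has no hydrogen: it carries a methyl ester group and a methoxymethyl group. Two bonds form on the way to the product side. C6-C3 forms between the ring carbon beside the carbonyl and the methylene end. C4-C9 forms between the ring carbon beside the oxygen and the alkene carbon with the two substituents. No bond breaks; the double bonds are what is gone. C1-C4 drops to a single bond, C6-C7 drops to a single bond, and C3-C9 drops to a single bond. C7-C1 rises to a double bond. The product is a bridged bicycle with C4 and C6 as bridgeheads, joined by three bridges of two atoms each: the ring oxygen with the carbonyl carbon, C1 with C7, and C9 with C3. C9 now has four carbon neighbours, and C3 is a ring methylene between C6 and C9. By reaction energy is meant the difference between the separate, relaxed molecules of the two sides; the comparison is of electronic energies in the gas phase; one set of geometries, optimised at B3LYP-D3(BJ)/def2-SVP, serves both levels. From B3LYP-D3(BJ)/def2-SVP to B3LYP-D3(BJ)/def2-TZVP this step's reaction energy goes from -25.8 kcal/mol to -18.3 kcal/mol: the reaction energy shifts by +7.5 kcal/mol. Within the class, over 317 counted steps, the same change of level shifts the reaction energy by +7.0 kcal/mol in the median, by +6.2 kcal/mol to +8.4 kcal/mol in eight of ten; this step is among those counted and lies inside that span. For a further step in this class, the reaction energy at B3LYP-D3(BJ)/def2-TZVP is estimated as the one at B3LYP-D3(BJ)/def2-SVP plus 7.0 kcal/mol, usually to within 1.4 kcal/mol (how far the span above reaches from its median); it is the shift's spread that the margin measures: how near either level comes to the true value is another matter. For this step the rule yields -25.8 kcal/mol plus 7.0 kcal/mol, that is -18.8 kcal/mol; the value computed at B3LYP-D3(BJ)/def2-TZVP is -18.3 kcal/mol; the difference, 0.5 kcal/mol, is inside the margin.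

How often such an estimate holds was counted on some computed cases of the class; for further cases it may hold less often.

This step's reaction energy is better taken from ωB97M-V/def2-TZVP, which on the same geometries gives -31.1 kcal/mol.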